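Let us put on the board what the forecaster could see, and what not. It could see the two reactants, `C[N:3]=[CH2:5]` and `C[O:4][CH3:9]`, the single product `C[N:3]([CH2:5][O:4]C)[CH3:9]`, and the list of bonds that change. It saw no number of the calculation.

We read the drawings ourselves. C9-N3 forms. O4-C5 forms. C9-O4 breaks. The drawn double bond C5-N3 drops to a single bond. The four reacting atoms N3, C5, O4 and C9 make a ring of four at the transition state.

Now the forecaster's reasoning. The forecaster pictured the methyl carbon handed from oxygen to nitrogen while the oxygen bonds to the imine carbon. It reasoned that inside so small a ring the attack on the methyl carbon could only be bent and not collinear. The forecaster judged the nitrogen a reasonable nucleophile and the ether oxygen a mediocre leaving group, but it thought that the geometric constraint would decide the height of the barrier. The forecaster argued that a neutral methyl transfer of this sort should be slow. For the geometry, the forecaster expected the methyl carbon to sit about evenly between its old and its new partner. The new carbon-oxygen bond should in its view be the shorter of the two forming bonds, since it thought the planar imine carbon receptive. The forecaster thought the exchange of bonds mildly favourable, and it concluded that making and breaking would be evenly balanced and the transition state central.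

We turn to the saddle point. The calculation gives lengths of 2.31 Å for C9-N3 and 1.58 Å for O4-C5 and 1.97 Å for C9-O4 at the transition state. By length, the methyl carbon sits nearer the oxygen than the nitrogen, whereas the forecaster expected it about evenly between them. Around the oxygen, C9-O4 at the transition state, 1.97 Å, is longer than O4-C5, 1.58 Å. For what follows, charges are IAO charges and bond orders are Wiberg bond orders in the IAO basis, at B3LYP-D3(BJ)/def2-SVP on the data set's geometries. On how far the two new bonds have come: C9-N3 has made 42% of its change in bond order at the transition state, and O4-C5 has made 75% of its change in bond order. For the breaking bond, C9-O4 has made 56% of its change in bond order. The calculation also gives a C5-N3 bond order of 1.28. Across the ring, the three forming and breaking bonds have made 58% of their change in bond order on average, and we note a synchronicity of 0.85 at the transition state.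

How high does this ring sit? Here we need a convention: barriers are counted from the separate reactants, each as the data set optimised it on its own; unless something else is named they are given in electronic energy, in the gas phase, at B3LYP-D3/TZVP. The RGD1 data set gives the energies, at B3LYP-D3/TZVP; ours, on the set's geometries, are the bond orders and charges, at B3LYP-D3(BJ)/def2-SVP; the set assigned the saddle point to this reaction with a trained classifier, and it reports no path followed from it at a DFT level. The calculation gives a 71.3 kcal/mol barrier in electronic energy at B3LYP-D3/TZVP in the gas phase (above the separate reactants, each as the data set optimised it on its own). Between the two sides it gives a reaction energy of -18.2 kcal/mol in electronic energy at B3LYP-D3/TZVP in the gas phase (between the molecules of the two sides, each as the data set optimised it on its own). For the way back we write down a reverse barrier of 89.5 kcal/mol in electronic energy at B3LYP-D3/TZVP in the gas phase (above the product as the data set optimised it on its own).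

We go through the items one by one. On the height: the blind forecast of 42.0 kcal/mol for the barrier in electronic energy at B3LYP-D3/TZVP in the gas phase (above the separate reactants, each as the data set optimised it on its own) came out 29.3 kcal/mol too low. On the bond to nitrogen: the blind forecast of 2.10 Å for C9-N3 at the transition state came out 0.21 Å too short. On the bond from oxygen to the imine carbon: the forecast of 1.95 Å for O4-C5 came out 0.37 Å too long. On the place of the saddle point between the two sides: the blind forecast that the transition state would be central holds: the saddle point is central.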